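`C[C:7](O)=[O:1].C=[C:4]=[C:6](C)[CH3:9]`

Six atoms make up the ring at the saddle point: C4, C7, O1, H9, C9 and C6. I walk round it. C7 is the carbonyl carbon of `C[C:7](=[O:1])O`, and O1 is its carbonyl oxygen. C4 is the central carbon of the allene unit in `C=[C:4]=[C:6](C)[CH3:9]`. C6 is its neighbour and carries two methyl groups. C9 is the carbon of one of them, and H9 is one of its hydrogens.

Now the bonds. Two form: C7-C4 and O1-H9. One breaks: C9-H9. C6-C4 drops to a single bond. C9-C6 rises to a double bond. C7-O1 drops to a single bond. In `[CH2:9]=[C:6](C)[C:4](=C)[C:7](C)(O)[OH:1]`, C7 carries two hydroxyl groups and a methyl group, and C4 keeps its double bond to the methylene end.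

I fix the structures next. The saddle point and the minima on both sides were optimised at B3LYP-D3(BJ)/def2-SVP in the gas phase. Every other level here is a single point on those structures. Two things stay open. What does each change of level do to the barrier? How high is the barrier at each level?

I settle the convention: unless something else is named, an energy here is an electronic energy at B3LYP-D3(BJ)/def2-SVP in the gas phase, and a barrier is counted from the separated molecules. I start with the dispersion term. At B3LYP-D3(BJ)/def2-SVP, in electronic energy, the D3(BJ) dispersion term lowers the barrier, counted from the separated molecules, by 7.7 kcal/mol. Next comes the step to another functional and another basis set. In electronic energy in the gas phase, the change from B3LYP-D3(BJ)/def2-SVP to M06-2X/def2-TZVP//B3LYP-D3(BJ)/def2-SVP raises the barrier, counted from the separated molecules, by 5.8 kcal/mol. I turn to the barriers themselves, beginning at the level of the structures. Keeping the structures of the saddle point and of the minima on both sides as B3LYP-D3(BJ)/def2-SVP gave them, the barrier in electronic energy above the separated molecules in the gas phase is 39.4 kcal/mol at B3LYP-D3(BJ)/def2-SVP, 47.1 kcal/mol at B3LYP/def2-SVP and 45.2 kcal/mol at M06-2X/def2-TZVP.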